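Let us put the step on the board and read it: `C/[N:1]=[C:4](\C(F)(F)F)[O:7][c:5]1cccc(C(F)F)c1>>C[N:1]([C:4](C(F)(F)F)=[O:7])[c:5]1cccc(C(F)F)c1`. On the left, N1 carries a methyl group and a double bond to C4. C4 also bears a trifluoromethyl group and O7, and O7 links C4 to the ring carbon C5. The ring has a difluoromethyl group meta to C5. On the right, N1 holds the methyl group, C4 and C5, and O7 is the carbonyl oxygen on C4.

As drawn, from left to right, this step is a Chapman rearrangement.

Reading the two sides against each other, C5-N1 forms and C5-O7 breaks. C4-N1 drops to a single bond, and O7-C4 rises to a double bond. How high is the saddle point between these two structures? And what exactly do we mean when we call one number the barrier? Several numbers belong to one and the same saddle point, so let us fix our ground. What follows is electronic energy at ωB97M-V/def2-TZVP on geometries from B3LYP-D3(BJ)/def2-SVP in the gas phase, with each barrier counted from the reactant at its lowest located minimum, wherever nothing else is named. On that footing we write down a 43.2 kcal/mol barrier above the reactant at its lowest located minimum, in electronic energy at ωB97M-V/def2-TZVP//B3LYP-D3(BJ)/def2-SVP in the gas phase.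

Now we walk through the kinds of energy. With zero-point energy included, we write a 41.4 kcal/mol barrier above the reactant at its lowest located minimum, in electronic energy with zero-point energy at ωB97M-V/def2-TZVP//B3LYP-D3(BJ)/def2-SVP in the gas phase. Next to it goes a 41.4 kcal/mol barrier above the reactant at its lowest located minimum, in enthalpy at ωB97M-V/def2-TZVP//B3LYP-D3(BJ)/def2-SVP in the gas phase. For free energy the board carries a 40.7 kcal/mol barrier above the reactant at its lowest located minimum, in free energy (harmonic, 1 atm) at ωB97M-V/def2-TZVP//B3LYP-D3(BJ)/def2-SVP in the gas phase. With the low modes treated separately, it carries a 41.0 kcal/mol barrier above the reactant at its lowest located minimum, in free energy (low modes after Grimme, 1 atm) at ωB97M-V/def2-TZVP//B3LYP-D3(BJ)/def2-SVP in the gas phase. The standard state of a free energy for a dissolved species is the fixed reference concentration at which that free energy is quoted. On that standard state, the harmonic treatment gives a 40.7 kcal/mol barrier above the reactant at its lowest located minimum, in free energy (harmonic, 1 M) at ωB97M-V/def2-TZVP//B3LYP-D3(BJ)/def2-SVP in the gas phase. The low-mode treatment gives a 41.0 kcal/mol barrier above the reactant at its lowest located minimum, in free energy (low modes after Grimme, 1 M) at ωB97M-V/def2-TZVP//B3LYP-D3(BJ)/def2-SVP in the gas phase.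

What do other levels give on the same geometries? With the saddle point and the minima on both sides kept as optimised at B3LYP-D3(BJ)/def2-SVP, the barrier in electronic energy above the reactant at its lowest located minimum in the gas phase comes to 43.8 kcal/mol at B3LYP-D3(BJ)/def2-SVP, 43.8 kcal/mol at B3LYP/6-31G(d), 47.3 kcal/mol at M06-2X/def2-TZVP and 43.2 kcal/mol at ωB97M-V/def2-TZVP. Taking the first comparison, from B3LYP-D3(BJ)/def2-SVP to B3LYP/6-31G(d)//B3LYP-D3(BJ)/def2-SVP the barrier, counted from the reactant at its lowest located minimum, moves by 0.0 kcal/mol: the two values count as about the same; both barriers are in electronic energy in the gas phase. Next, with B3LYP-D3(BJ)/def2-SVP as the reference, M06-2X/def2-TZVP//B3LYP-D3(BJ)/def2-SVP gives a barrier, counted from the reactant at its lowest located minimum, that is 3.5 kcal/mol higher, in electronic energy in the gas phase.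

Last comes a continuum around the molecule. The barrier, counted from the reactant at its lowest located minimum, falls by 2.4 kcal/mol on the way from the gas phase into a conductor-like polarizable continuum model of acetonitrile, at B3LYP-D3(BJ)/def2-SVP, in electronic energy, and the barrier, counted from the reactant at its lowest located minimum, falls by 2.8 kcal/mol on the way from the gas phase into the SMD (solvation model based on density) continuum model of acetonitrile, at B3LYP-D3(BJ)/def2-SVP, in electronic energy. Next, the barrier, counted from the reactant at its lowest located minimum, falls by 1.3 kcal/mol on the way from the gas phase into a conductor-like polarizable continuum model of toluene, at B3LYP-D3(BJ)/def2-SVP, in electronic energy, and the barrier, counted from the reactant at its lowest located minimum, falls by 1.5 kcal/mol on the way from the gas phase into the SMD (solvation model based on density) continuum model of toluene, at B3LYP-D3(BJ)/def2-SVP, in electronic energy.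

Where does the step lead? The step has a reaction energy of -19.6 kcal/mol between the minima at the two ends of the path, in electronic energy at ωB97M-V/def2-TZVP//B3LYP-D3(BJ)/def2-SVP in the gas phase. The calculation also finds a reaction energy of -19.0 kcal/mol between the minima at the two ends of the path, in electronic energy at B3LYP-D3(BJ)/def2-SVP in the gas phase.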